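In `C/[CH:3]=[CH:8]/[CH2:1][SiH2:9]Cc1ccccc1>>C[C@@H:3]([CH:8]=[CH2:1])[SiH2:9]Cc1ccccc1`, one bond has to be made, Si9-C3, and one has to be broken, Si9-C1. The step drawn here, read from left to right, is a 1,3-silyl shift of an allylsilane. Reactant and product are isomers: no atom enters or leaves. The reactant, `C/[CH:3]=[CH:8]/[CH2:1][SiH2:9]Cc1ccccc1`, is a silane whose silicon, Si9, carries four groups: two hydrogens, a benzyl group and a butenyl chain, attached through its methylene end C1. The chain runs from C1 through C8 to C3, and its carbon-carbon double bond lies between C8 and C3. C8 bears one hydrogen. C3 bears one hydrogen and a methyl group. The double bond is drawn trans, with the methyl group on C3 and the carbon C1 on C8 on opposite sides of it. The benzyl group is a methylene carbon bearing a phenyl ring; it stays on silicon throughout, and neither it nor the two hydrogens on Si9 have any part in the bond changes as drawn. Silicon stands at one end of the three-carbon unit in the reactant and at the other end in the product, and C8 is bonded to Si9 in neither structure. C1-C8 rises to a double bond, and C8-C3 drops to a single bond. The product, `[CH2:1]=[CH:8][C@H:3](C)[SiH2:9]Cc1ccccc1`, ends in a terminal methylene, C1, double-bonded to C8. C3 now bears Si9, C8, its methyl group and one hydrogen: four different groups, which make it a stereocentre, drawn as one enantiomer. Counted from the reactant at its lowest located minimum: electronic energies, gas phase, geometries from B3LYP-D3(BJ)/def2-SVP throughout. From M06-2X/def2-TZVP to ωB97M-V/def2-TZVP this step's barrier goes from 49.9 kcal/mol to 51.1 kcal/mol: by +1.2 kcal/mol. Among the 138 steps of its class computed alike the median move is +1.5 kcal/mol; between +1.1 kcal/mol and +2.0 kcal/mol lie eight of ten: this step lies inside that span. A next step of this class computed alike: its barrier at M06-2X/def2-TZVP plus the class's median, give or take 0.5 kcal/mol, is what to expect at ωB97M-V/def2-TZVP: it held in eight of ten or more of these steps. For this step the sum is 51.4 kcal/mol and the barrier at ωB97M-V/def2-TZVP 51.1 kcal/mol: 0.3 kcal/mol apart, within the allowance; without the median added the miss is 1.2 kcal/mol; this step is itself among the 138 steps counted.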